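Question: in the step `C[C@H:7]([CH:9]=O)/[C:2](N)=[CH:3]\N>>C/[CH:7]=[C:2](/N)[C@@H:3](N)[CH:9]=O`, which has come furthest at the transition state, the new bond from the aldehyde carbon to the amino-bearing end of the double bond, or the old bond from the aldehyde carbon to the methyl-bearing carbon?

Answer: As drawn, the reactant is a diamino alkene with a methyl-bearing carbon next to the double bond, and that carbon holds the formyl group. The formyl group changes its place along the three-carbon chain: C9-C3 forms and C7-C9 breaks. The reacting atoms make a ring of four at the transition state.

Bond by bond, the Wiberg order (IAO basis, at B3LYP-D3(BJ)/def2-SVP) at the reactant end of the path, then at the transition state, then at the product end: C9-C3 0.03, 0.61, 0.96; C7-C9 0.97, 0.59, 0.02; C7-C2 0.96, 1.16, 1.78; C2-C3 1.68, 1.09, 0.96.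

C9 is the aldehyde carbon, C3 the alkene carbon that bears an amino group and a hydrogen, and C7 the carbon that bears the methyl group; of the bonds that form or break, C9-C3, which forms, has come furthest at the transition state, 63% of its change in bond order, and C7-C9, which breaks, least, 40%.

A synchronicity of 1 would mean that the bonds that form or break (C9-C3 and C7-C9) have all gone through the same share of their change in bond order at the transition state; it is 0.78, and the bonds that only change their order are not counted in it.

The IAO charges on the labelled atoms, at B3LYP-D3(BJ)/def2-SVP, in e, again at the reactant end of the path, the transition state and the product end: C9 0.26, 0.19, 0.27; C7 -0.15, -0.19, -0.20; C2 0.03, 0.21, 0.09; C3 -0.09, -0.09, -0.04.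

C2 is the middle carbon of the chain, bonded to an amino group and placed between C7 and C3; of the three places it is at the transition state that C2 is most positive: by 0.18 e against the reactant end of the path, by 0.12 e against the product end.

The Wiberg orders of an atom's own changing bonds, summed at the reactant end of the path, then at the transition state, then at the product end: C2 (C7-C2 and C2-C3): 2.64, 2.25, 2.74, with its lowest value at the transition state.

Where a labelled carbon or hydrogen atom with two or more changing bonds is more positive at the transition state than at either end of the path, the sum of these bonds' orders is lowest at the transition state, by 0.10 or more against both ends, in 84 of every 100 such atoms in the steps computed for this set as this one was, neither lowest nor highest by that much in 15, and highest in 1; C2 belongs to the 84 with the lowest sum at the transition state.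

For the migration of the formyl group from C7 to C3 the calculation gives a barrier in electronic energy above the minimum at the reactant end of the path at ωB97M-V/def2-TZVP//B3LYP-D3(BJ)/def2-SVP in the gas phase that comes to 45.2 kcal/mol.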